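We start where the forecaster started, with the structures and nothing else: `C[Si:9](C)(c1ccncc1)[CH2:2][C:1]#[N:3]>>C[Si:9](C)(c1ccncc1)[N:3]=[C:1]=[CH2:2]`. On first sight of them the forecaster thought that nothing from outside would take part, and that the silyl group would have to travel within the one molecule.

Let us read the drawing with care, on the board, atom by atom. On the left Si9 carries two methyl groups, a pyridyl ring and C2, and C2 is a methylene carbon joined to C1, the carbon of the cyano group. On the right Si9 keeps its two methyl groups and its ring but sits on N3, and the chain of C2, C1 and N3 is joined by two double bonds. The methyl groups and the ring stay as they are in the drawing. One bond forms, Si9-N3, and one breaks, Si9-C2. As drawn, C2-C1 is single on the left and double on the right, and C1-N3 is triple on the left and double on the right. The step drawn here, read from left to right, is a 1,3 shift of silicon from carbon to nitrogen in alpha-silyl nitriles.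

The forecaster pictured a four-center cyclic transition state with silicon bridging C2 and N3. The forecaster reasoned that silicon would tolerate such bridging because it could accept extra coordination. It pictured the silicon there as something like a pentacoordinate center with two long partial bonds. The forecaster thought that the two methyl groups would slightly disfavor this arrangement, and it thought that the pyridyl ring would somewhat stabilize it. The forecaster argued that a four-center shift of this kind would be demanding and that the product would lie above the reactant in energy. It judged the height of the barrier from these considerations. For the two bonds at silicon the forecaster reasoned that each would be stretched at the saddle point by a comparable amount beyond its normal length. The forecaster concluded that the transition state would be central because both partial bonds would be extended to a comparable degree and the cost of the step would be moderate.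

Now we turn to the calculation, and we begin with the energies. Unless the sentence names something else, read every energy as electronic energy with zero-point energy at ωB97M-V/def2-TZVP on geometries from B3LYP-D3(BJ)/def2-SVP in the gas phase and every barrier as measured from the minimum at the reactant end of the path. For the overall step the calculation gives a reaction energy that comes to 7.9 kcal/mol in electronic energy with zero-point energy between the minima at the two ends of the path at ωB97M-V/def2-TZVP//B3LYP-D3(BJ)/def2-SVP in the gas phase. How high is the pass on the way there? The climb comes out as a 51.0 kcal/mol barrier in electronic energy with zero-point energy above the minimum at the reactant end of the path at ωB97M-V/def2-TZVP//B3LYP-D3(BJ)/def2-SVP in the gas phase. The blind forecast of 32.0 kcal/mol for the barrier in electronic energy with zero-point energy above the minimum at the reactant end of the path at ωB97M-V/def2-TZVP//B3LYP-D3(BJ)/def2-SVP in the gas phase proved 19.0 kcal/mol too low.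

Now the geometry around silicon. Where does the breaking bond stand? The optimised reactant has Si9-C2 at 1.92 Å at the reactant end of the path, and the saddle point has Si9-C2 at 2.44 Å at the transition state. The forecast of 2.25 Å for Si9-C2 proved 0.19 Å too short. And the forming bond? The optimised product has Si9-N3 at 1.77 Å at the product end of the path, and the saddle point has Si9-N3 at 2.31 Å at the transition state. The forecast of 2.05 Å for Si9-N3 proved 0.26 Å too short.

Bond orders and charges now come in, and the charges are IAO charges and the bond orders are of Wiberg's kind, in the IAO basis, at B3LYP-D3(BJ)/def2-SVP. What does the bonding look like at the saddle point? The two bonds at silicon show a bond order of 0.24 for Si9-C2 at the transition state and a bond order of 0.20 for Si9-N3. The chain beside them shows a bond order of 1.30 for C2-C1 and a bond order of 2.35 for C1-N3. We also follow the charges from the left-hand minimum to the saddle point. At silicon we find 1.11 e on Si9 at the reactant end of the path and then 1.24 e on Si9 at the transition state. At the nitrogen we find -0.26 e on N3 at the reactant end of the path and then -0.37 e on N3 at the transition state. At the methylene carbon we find -0.56 e on C2 at the reactant end of the path and then -0.55 e on C2 at the transition state.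

How far have the two bonds at silicon come? Si9-C2 has made 73% of its change in bond order, and Si9-N3 has made 22% of its change in bond order. Along the path the bonds change in one stage, and along the path Si9-N3 lags behind Si9-C2. The saddle point carries a synchronicity of 0.47 at the transition state. On average the two forming and breaking bonds stand at 48% of their change in bond order at the transition state. The blind forecast that the transition state would be central holds: the saddle point is central.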